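Which groups sit on or next to the reacting atoms of `C[C:2](=[O:8])[CH:9]=[C:6]=[O:4].C[C:5](CC(F)(F)F)=[O:10]>>C[C:2]1=[CH:9][C:6](=[O:4])[O:10][C@:5](C)(CC(F)(F)F)[O:8]1`? C2 carries a methyl group, C9 a single hydrogen, and C6 has only C9 and O4 as neighbours. C5 carries a methyl group and a methylene group, and that methylene group bears a trifluoromethyl group.

The step drawn here, read from left to right, is a [4+2] cycloaddition of an alpha-oxoketene with a carbonyl compound to a 1,3-dioxin-4-one.

What is each molecule? On the left stand two: `C[C:2](=[O:8])[CH:9]=[C:6]=[O:4]`, where the ketone carbonyl at C2 is joined through C9 to the ketene unit that ends in O4, and `C[C:5](=[O:10])CC(F)(F)F`, a ketone with its carbonyl at C5. On the right stands one molecule, `CC1=CC(=O)O[C@](C)(CC(F)(F)F)O1`. Its ring has six members, two of them oxygen atoms.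

Which bonds are new, and which are gone? O8-C5 and C6-O10 form, and these two bonds join the molecules. No single bond of the left side is lost. O8-C2, C9-C6 and C5-O10 each drop to a single bond, and C2-C9 rises to a double bond.

What sits at C5 on the right? It holds O8, O10, the methyl group and the methylene group, and it is drawn with one defined configuration.

By reaction energy is meant the difference between the separate, relaxed molecules of the two sides; the two levels differ in how the energy is computed, not in the structures: the geometries are those of B3LYP-D3(BJ)/def2-SVP; electronic energies in the gas phase are used throughout.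

This step's reaction energy is -32.1 kcal/mol at B3LYP-D3(BJ)/def2-SVP and -23.2 kcal/mol at B3LYP-D3(BJ)/def2-TZVP; the shift is +8.9 kcal/mol.

In this class, with 473 steps counted, the same change of level shifts the reaction energy by +7.6 kcal/mol in the median, by +6.4 kcal/mol to +9.2 kcal/mol in eight of ten; this step, one of those counted, lies inside that span.

On a further step of the class, the reaction energy at B3LYP-D3(BJ)/def2-TZVP is estimated as the one at B3LYP-D3(BJ)/def2-SVP plus 7.6 kcal/mol, allowing 1.6 kcal/mol, as far as that span reaches from the median; the margin is on the shift between the two levels alone, not on how accurate either level is.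

On this step: -32.1 kcal/mol plus 7.6 kcal/mol gives -24.5 kcal/mol, against -23.2 kcal/mol at B3LYP-D3(BJ)/def2-TZVP, 1.3 kcal/mol away, inside the margin. With the geometries unchanged, a better level, ωB97M-V/def2-TZVP, gives this step a reaction energy of -29.7 kcal/mol.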